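Notes on this step: where does the saddle point lie on the way across `Cc1ccc(C[S@H+:3][SiH2-:9])cc1>>Cc1ccc(C[S:3][SiH3:9])cc1`, and how high is it?

As drawn, from left to right, this step is a shift of a hydrogen from sulfur to silicon in the Lewis adduct of a silylene with a single thiol molecule, the second half of the insertion into the S-H bond, computed in the gas phase.

Reading the drawing. In the reactant, S3 carries H3, the methylene carbon and Si9, with a formal plus on S3 and a formal minus on Si9. The ring with its methyl group hangs on that methylene carbon, and none of its bonds changes in the drawing. In the product, S3 has lost H3, Si9 holds three hydrogens, and both formal charges are gone. So Si9-H3 forms and S3-H3 breaks in the same step, with H3 moving between two atoms that stay bonded to each other.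

Open questions. How stretched are the two bonds to H3 at the saddle point? Which of them has come further there? Does the path pause anywhere on the way? And which way does charge run as the formal plus and minus disappear?

Begin with the geometry. The reactant end has an S3-H3 distance of 1.36 Å at the reactant end of the path. The optimised saddle point has Si9-H3 at 1.66 Å and S3-H3 at 1.63 Å at the transition state. For the other end of the scale, the product has an Si9-H3 distance of 1.49 Å at the product end of the path.

Now for how far each bond has changed, where the bond orders are of Wiberg's kind, in the IAO basis and the charges are IAO charges, at B3LYP-D3(BJ)/def2-SVP. The saddle point has Si9-H3 with a bond order of 0.54 at the transition state and S3-H3 with a bond order of 0.43. Si9-H3 and S3-H3 are about equally far along at the transition state. On average the two forming and breaking bonds stand at 58% of their change in bond order at the transition state, and the saddle point is central. The path runs in one stage.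

On to the charges. The reactant end carries a charge of -0.06 e on Si9 at the reactant end of the path, a charge of 0.20 e on S3 and a charge of 0.10 e on H3. The saddle point carries a charge of 0.17 e on Si9 at the transition state, a charge of -0.04 e on S3 and a charge of 0.06 e on H3.

Now the height of the climb. Throughout, energies are given in free energy (low modes after Grimme, 1 atm) at ωB97M-V/def2-TZVP//B3LYP-D3(BJ)/def2-SVP in the gas phase and a barrier is counted from the reactant at its lowest located minimum, unless something else is named. For this step the calculation gives a barrier that comes to 17.5 kcal/mol above the reactant at its lowest located minimum, in free energy (low modes after Grimme, 1 atm) at ωB97M-V/def2-TZVP//B3LYP-D3(BJ)/def2-SVP in the gas phase.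

What happens once a polar medium surrounds the molecule? At B3LYP-D3(BJ)/def2-SVP, in electronic energy, the SMD (solvation model based on density) continuum model of acetonitrile in place of the gas phase raises the barrier, counted from the reactant at its lowest located minimum, by 4.1 kcal/mol.

Last question: where does the step end? It ends at a reaction energy that comes to -44.7 kcal/mol between the reactant and the product, each at its lowest located minimum, in free energy (low modes after Grimme, 1 atm) at ωB97M-V/def2-TZVP//B3LYP-D3(BJ)/def2-SVP in the gas phase.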